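`CO[C@H:5]1[CH2:7][N:8](C)[C:1]1=O`

Which bonds have to be broken and made between C1, C5, C7 and N8 in `CO[C@H:5]1[CH2:7][N:8](C)[C:1]1=O>>CO[CH:5]=[CH2:7].C[N:8]=[C:1]=O`? As drawn, from left to right, this step is a [2+2] cycloreversion of a beta-lactam to an alkene and an isocyanate.

Let us read the reactant, `CO[C@H:5]1[CH2:7][N:8](C)[C:1]1=O`, atom by atom. You have a four-membered ring, and its members in order are C1, N8, C7 and C5. C1 is the carbonyl carbon: it carries a doubly bonded oxygen outside the ring and is joined to N8 and C5. N8 is the ring nitrogen, and its third bond goes to a methyl group, so it bears no hydrogen. C7 is a methylene carbon between N8 and C5. C5 carries a methoxy group and one hydrogen, and it is the stereocentre of the molecule, as the drawing marks it.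

Which ring bonds go? Two of them break: C5-C1 and C7-N8. Look at where they lie: those two bonds share no atom, so the ring is cut along two opposite edges and comes apart into two pieces, each with two ring atoms. What about the two remaining ring bonds, C5-C7 and N8-C1? C5-C7 rises to a double bond, and N8-C1 rises to a double bond. Does a bond form between atoms that were apart in the reactant? No: each of the four ring atoms keeps one of its ring partners, and the methoxy group, the methyl group and the carbonyl oxygen stay on the atoms that carry them.

What is new on the right? The alkene `[CH2:7]=[CH:5]OC` has C7 as its methylene end, and the stereocentre of the reactant is gone from C5. In the isocyanate `C[N:8]=[C:1]=O`, C1 carries two double bonds, one to N8 and one to oxygen.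

B3LYP-D3(BJ)/def2-SVP for energies, geometries and harmonic frequencies alike, an ideal gas at 298.15 K and 1 atm; in this class one molecule passes through the saddle point, and barriers count from the reactant at its lowest located minimum. A Gibbs free energy of activation adds to the electronic barrier the changes in zero-point energy, thermal enthalpy and, times minus the temperature, entropy. The barrier goes from 57.8 kcal/mol in electronic energy to 54.8 kcal/mol in free energy: by -3.0 kcal/mol. By itself the entropy term is -0.1 kcal/mol: on one molecule's way to the saddle point, translation and nearly all rotation stay as they were. In the 43 reactions counted for this class the median correction is -3.8 kcal/mol, four in five from -4.8 kcal/mol to -2.3 kcal/mol; here it lies inside that range. For a further reaction of the class: its electronic barrier less 3.8 kcal/mol, margin 1.5 kcal/mol: enough in at least four of five counted reactions. What the median correction gives here, 54.0 kcal/mol, misses the computed 54.8 kcal/mol by 0.8 kcal/mol: inside the margin.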